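A: On seeing `C[B:6](C)[C@@H:8]1[CH:1]=[CH:9][CH:3]=[C:2]1c1ccco1>>C[B:6](C)[C@:2]1(c2ccco2)[CH:8]=[CH:1][CH:9]=[CH:3]1`, the forecaster pictured the boron bridging C8 and C2 at the transition state.

B: Before the reasoning, what do the structures themselves show?

A: B6 carries two methyl groups and sits on C8, which also bears a hydrogen. C2, the ring neighbour of C8, bears the furyl ring. B6-C2 forms and B6-C8 breaks. C8-C1 and C3-C9 rise to double bonds, while C2-C3 and C9-C1 drop to single bonds.

A: The step drawn here, read from left to right, is a [1,5]-sigmatropic shift of a boryl group around a cyclopentadiene ring.

B: What did the forecaster make of the boron?

A: The forecaster reasoned that the empty orbital on boron would take electrons from the diene along the whole path.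

B: And the furyl ring?

A: The forecaster judged it the decisive substituent. It argued that the furyl group would lose its conjugation with the diene in the product. It expected the product to lie above the reactant, and it expected some help for the bridge from donation by the furyl ring.

B: What did that mean for the height of the barrier?

A: The forecaster concluded that the step would be easy, with the furyl group making it somewhat harder.

B: And the shape of the transition state?

A: The forecaster expected a central transition state with a bridge close to symmetrical. It expected both partial bonds to boron to be long. It reasoned that B6-C2 should be slightly shorter than B6-C8 because the product should lie above the reactant.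

B: Now the calculation. Start with the bond that breaks.

A: The path opens with B6-C8 at 1.61 Å at the reactant end of the path. Then comes B6-C8 at 1.92 Å at the transition state. The forecast of 2.05 Å for B6-C8 is 0.13 Å longer than the calculated value and counts as a hit.

B: And the bond that forms?

A: The optimised saddle structure has B6-C2 at 1.75 Å. The forecast of 2.00 Å for B6-C2 is 0.25 Å longer than the calculated value. The path closes with B6-C2 at 1.64 Å at the product end of the path.

B: Set the two distances side by side.

A: B6-C2 at the transition state, 1.75 Å, is shorter than B6-C8, 1.92 Å.

B: How far have the bonds come in electronic terms?

A: Bond orders are Wiberg bond orders in the IAO basis and charges are IAO charges, at B3LYP-D3(BJ)/def2-SVP. The calculation finds a B6-C2 bond order of 0.60 at the transition state beside a B6-C8 bond order of 0.40. B6-C2 has covered 73% of the way to its product bond order, and B6-C8 has covered 58% of the way to its product bond order.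

B: What about the ring?

A: Two of the ring bonds come in with a C8-C1 bond order of 1.41 and a C3-C9 bond order of 1.56. The other pair stands at a C2-C3 bond order of 1.16 and a C9-C1 bond order of 1.34.

B: So where does the saddle point lie along the path?

A: On average the two forming and breaking bonds stand at 66% of their change in bond order. The blind forecast that the transition state would be central does not hold: this is a late transition state.

B: Which charges go with that?

A: On boron the calculation pairs a charge of 0.36 e on B6 at the reactant end of the path with a charge of 0.30 e on B6 at the transition state. The carbon that the boron leaves pairs a charge of -0.24 e on C8 at the reactant end of the path with a charge of -0.17 e on C8 at the transition state. The carbon that receives it pairs a charge of 0.00 e on C2 at the reactant end of the path with a charge of -0.08 e on C2 at the transition state.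

B: That leaves the energies.

A: Unless something else is named, an energy here is an electronic energy at ωB97M-V/def2-TZVP on geometries from B3LYP-D3(BJ)/def2-SVP in the gas phase, and a barrier is counted from the minimum at the reactant end of the path. The step as a whole carries a 5.5 kcal/mol reaction energy in electronic energy between the minima at the two ends of the path at ωB97M-V/def2-TZVP//B3LYP-D3(BJ)/def2-SVP in the gas phase.

B: And the climb?

A: The calculation gives a barrier of 8.9 kcal/mol in electronic energy above the minimum at the reactant end of the path at ωB97M-V/def2-TZVP//B3LYP-D3(BJ)/def2-SVP in the gas phase. The blind forecast of 13.0 kcal/mol for the barrier in electronic energy above the minimum at the reactant end of the path at ωB97M-V/def2-TZVP//B3LYP-D3(BJ)/def2-SVP in the gas phase lies 4.1 kcal/mol over the calculated value.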